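Begin at the reactant end of the path, before any bond has started to change. Two separate molecules lie in front of you, and the reaction, with its reacting atoms labelled, is `CC(=O)[C:7]#[N+:6][S-:9].FC(F)(F)Oc1ccc([C:5]#[N:2])cc1>>CC(=O)[c:7]1[n:6][s:9][c:5](-c2ccc(OC(F)(F)F)cc2)[n:2]1`. As drawn, from left to right, this step is a 1,3-dipolar cycloaddition of a nitrile sulfide to a nitrile.

What does the first molecule hold? It contains a short chain of three reacting atoms: C7 is triple-bonded to N6, and N6 is joined to S9. As drawn, N6 carries the formal plus charge and S9 the formal minus charge. S9 has no other neighbour. And what sits on C7? An acetyl group: C7 is bonded directly to a carbonyl carbon, and that carbon carries a methyl group.

What about the second molecule? It is a benzene ring with two groups para to each other. One is the cyano group, made up of C5 and N2 joined by a triple bond. C5 is bonded to the benzene ring, and N2 is the terminal atom. The other group is a trifluoromethoxy group, with an oxygen on the ring leading to a carbon that holds three fluorines. You will find no hydrogen on C7, N6, S9, C5 or N2.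

Now, which bonds change? Two bonds form, C7-N2 and S9-C5. C7, the carbon with the acetyl group, bonds to the nitrogen of the cyano group, and S9 bonds to the cyano carbon, which carries the aryl ring. No bond breaks. C7-N6 and N2-C5 both remain: each is a triple bond as drawn in the reactants and a ring bond in the product, and their bond orders go down along the path.

What stands at the product end? A single molecule with a five-membered ring. Walk round that ring and you meet C7, N6, S9, C5, N2, and then C7 again. The acetyl group remains on C7, and the aryl ring, with its trifluoromethoxy group, remains on C5.

At B3LYP-D3(BJ)/def2-SVP in the gas phase: electronic energies, counted from the complex of the two partners; a bond's progress is the share made of its change in Wiberg bond order between the path's two ends. The step has a barrier of 11.9 kcal/mol and a reaction energy of -44.7 kcal/mol. The saddle point has C7-N2 at 2.03 Å (bond order 0.31) and S9-C5 at 2.73 Å (bond order 0.22). At the saddle point the two forming bonds have come 22% of their way on the mean; its class, 55 steps computed alike, has a median of 20%, with eight of ten from 17% to 22%: this step lies at the upper edge of that span, within a point of its end. Up to a reaction energy of -51.7 kcal/mol, their median, these steps make up the more downhill half, with saddle points at a median of 18%; the other half at 21%: in this class the bonds have come less far at the saddle points of the more downhill steps; this step is of the less downhill half. From class to class: of the 154 classes computed alike, the third whose median reaction energies are the most downhill (-108.0 kcal/mol to -35.0 kcal/mol) has its classes' saddle points at a median of 26%, the middle third 39%, the third at the uphill end (-10.0 kcal/mol to +38.3 kcal/mol) 51%; this step's class, at -51.7 kcal/mol, is of the first third; for related steps textbooks know this direction, the more downhill the earlier the saddle point, as the Hammond postulate. Eight of ten or more of the steps of this step's class keep within 3 points of its median; allow for as much on a next step of the class; less far the more downhill that next step is.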